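Notes for later, one step only: `c1(c2cccc(Br)c2n(C)[c:4]1[O-:2])C1/C(c2c(cccc2)N=1)=N/OCCBr.[Br:1][CH2:8]c1ccc(cc1)F>>C(CO/N=C1\c2ccccc2N=C1c1[c:4]([O:2][CH2:8]c2ccc(F)cc2)n(c2c1cccc2Br)C)Br.[Br-:1]`.

The forecaster's first thought on seeing these structures was that the oxygen of a delocalised anion would attack C8 from the back and expel bromide. In kind, the step is a substitution of halide by an aryloxide. The substrate bears the negative charge on O2, which is bonded to C4. In the fluorobenzyl bromide, C8 is a methylene carbon bonded to Br1 and to the fluorophenyl ring. O2-C8 forms and C8-Br1 breaks.

The forecaster expected the anion and its neutral partner to bind to each other first. It reasoned that contacts between the hydrogens of the partner and the anion would stabilise that bound state, which would raise the barrier. The forecaster judged O2 a poor nucleophile for a naked anion. It reasoned that the charge on O2 would be spread through C4 into the neighbouring ring carbon and on into the imine and the oxime-like unit. The forecaster thought the bromoindole ring would absorb some of that charge too. To the forecaster, this anion was closer to a stabilised enolate or phenoxide than to an alkoxide. It concluded that the transition state should lie later than for a simple alkoxide. The forecaster argued that moving charge from a large delocalised anion onto a small bromide would not be strongly favoured. The ring on C8 should help, because it would conjugate with the p-type orbital at C8 in a trigonal transition state. The forecaster concluded that the barrier should stand above that of a hard alkoxide. It pictured C8-Br1 as stretched beyond its normal length at the saddle point. The forecaster expected O2-C8 to belong to a fairly symmetric benzylic geometry.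

Now the calculation. For everything below, gas-phase free energy (Grimme's treatment of low modes, 1 atm and 298 K) is meant, measured from the partners' complex, unless said otherwise. Energies and coordinates were produced by OrbMol v2 (a neural network potential).

The height comes first: the step has a barrier that comes to 18.4 kcal/mol. The blind forecast of 14.0 kcal/mol for the barrier lies 4.4 kcal/mol under the calculated value. The path started from one initial conformer.

Next, the saddle point itself. For this part, bond orders (Wiberg) and charges were taken from GFN2-xTB. On charge, the substrate has given up charge at the transition state, and the fluorobenzyl bromide has taken up charge at the saddle point. The saddle point has an O2-C8 bond order of 0.35 in the transition state, a C8-Br1 bond order of 0.39 and a C4-O2 bond order of 1.36.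

Then the lengths, new bond to begin with. The product has an O2-C8 distance of 1.46 Å at the path's end. The saddle point has O2-C8 at 1.95 Å at the transition state, and the guess of 2.02 Å for O2-C8 is 0.07 Å longer than the calculated value.

Now the breaking bond. The reactants have a C8-Br1 separation of 1.99 Å at the path's reactant end. The saddle point gives C8-Br1 at 2.60 Å at the transition state, and the guess of 2.40 Å for C8-Br1 is 0.20 Å shorter than the calculated value. The potential mimics ωB97M-V with def2-TZVPD.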